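`CO[C:2]([CH:5]=[CH2:1])=[CH2:4].C1CC1[C:9](C1CC1)=[S:7]`

Two cyclopropyl groups sit on C9 and a methoxy group sits on C2 in the reaction as drawn: `CO[C:2]([CH:5]=[CH2:1])=[CH2:4].C1CC1[C:9](C1CC1)=[S:7]>>CO[C:2]1=[CH:5][CH2:1][C:9](C2CC2)(C2CC2)[S:7][CH2:4]1`. The step drawn here, read from left to right, is a hetero-Diels-Alder reaction of a diene with a thiocarbonyl compound.

What stands on the left? The diene `[CH2:1]=[CH:5][C:2](=[CH2:4])OC` has a double bond from C2 to C4 and another from C5 to C1, and a single bond joins C2 to C5. C4 and C1 are its two methylene ends, and C5 bears one hydrogen. The thiocarbonyl compound `[S:7]=[C:9](C1CC1)C1CC1` has its double bond between C9 and the sulfur S7.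

What stands on the right? The product `COC1=CCC(C2CC2)(C2CC2)SC1` is one molecule, built on a six-membered ring of five carbons and one sulfur.

Which bonds are new? C1-C9 forms, joining two carbons, and C4-S7 forms, joining a carbon to the sulfur.

Which bonds are gone? Three double bonds are gone as double bonds: C2-C4 drops to a single bond, C1-C5 drops to a single bond, and C9-S7 drops to a single bond. C5-C2 rises to a double bond, the one double bond of the ring.

What sits at the new bonds? C1 and C4 are methylene carbons of the ring, C9 is bonded to S7, to C1 and to both cyclopropyl groups, and S7 lies between C4 and C9.

Each reaction energy is taken between the separate, relaxed molecules of the two sides; both levels are run on one set of geometries, from B3LYP-D3(BJ)/def2-SVP; electronic energies in the gas phase are used throughout. For this step the calculation gives a reaction energy of -28.5 kcal/mol at M06-2X/def2-TZVP and of -31.0 kcal/mol at ωB97M-V/def2-TZVP: the reaction energy shifts by -2.5 kcal/mol. Within the class, over 160 counted steps, the shift has its median at -2.8 kcal/mol; -4.3 kcal/mol to -1.4 kcal/mol holds eight of ten; among those counted, this step lies inside that span. Given a further step of the class, take 2.8 kcal/mol off the value at M06-2X/def2-TZVP, and the result estimates that step's reaction energy at ωB97M-V/def2-TZVP, usually to within 1.5 kcal/mol, as far as that span reaches from the median; what the margin covers is the shift's spread among the counted steps, not the error of either level; 1.5 kcal/mol of margin on a median of 2.8 kcal/mol is more than half: what carries to a further step is the direction of the shift more than its size. Worked on this step, -28.5 kcal/mol less 2.8 kcal/mol makes -31.3 kcal/mol, against -31.0 kcal/mol at ωB97M-V/def2-TZVP; the two values lie 0.3 kcal/mol apart, inside the margin; if the 2.8 kcal/mol is left out, the gap comes to 2.5 kcal/mol.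

How often such an estimate holds was counted on some computed cases of the class; for further cases it may hold less often.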